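Which bonds have to be made and broken in `C/[CH:1]=[CH:7]\[CH2:3][O:9]/[CH:2]=[CH:8]/c1ccc(Br)cc1>>C[C@H:1]([CH:7]=[CH2:3])[C@H:8](c1ccc(Br)cc1)[CH:2]=[O:9]`, and what is each molecule?

As drawn, from left to right, this step is a Claisen-type [3,3]-sigmatropic rearrangement of an allyl vinyl or allyl aryl ether, sulfide or amine.

The bond to be made is C8-C1, and the bond to be broken is O9-C3. The reactant is an open-chain ether in which O9 links C2 to C3, a methylene carbon. C3 is bonded to C7, C7 is double-bonded to C1, and C1 carries a methyl group, drawn cis to C3. On the other side of O9, C2 is double-bonded to C8, and C8 carries a para-bromophenyl group, drawn trans to O9. The product is an open-chain aldehyde. C2-O9 rises to a double bond, and C8-C2 drops to a single bond. C3-C7 rises to a double bond, and C7-C1 drops to a single bond. C3 is now a methylene end of a vinyl group on C1. C1 bears the methyl group, a hydrogen, C7 and C8. C8 bears the para-bromophenyl group, a hydrogen, the aldehyde carbon C2 and C1. Both C1 and C8 are drawn as stereocentres.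

Every structure stays as optimised in the gas phase; a solvent model changes the energy alone; the zero of every barrier is the reactant at its lowest located minimum; every barrier here is an electronic energy at B3LYP-D3(BJ)/def2-SVP. For this step a barrier of 29.4 kcal/mol in the gas phase stands beside one of 28.8 kcal/mol in a conductor-like polarizable continuum model of toluene, a shift of -0.6 kcal/mol with the change of medium. Across the 2,229 steps counted in this class, the median of the shifts is -0.6 kcal/mol, and -1.1 kcal/mol to -0.1 kcal/mol is the span of eight in ten; this step belongs to those counted and lies within that span. If a further step of this class is in question, to get the barrier in the conductor-like model of toluene, take 0.6 kcal/mol off the one in the gas phase; the margin on that is 0.5 kcal/mol (so far does the span reach from its median); the margin is on the shift alone, not on how true the continuum model is; more than half of the median shift is margin here (0.5 kcal/mol of 0.6 kcal/mol): the direction carries to a further step, the size much less so. For the step at hand, 29.4 kcal/mol less 0.6 kcal/mol gives 28.8 kcal/mol, the very value computed in the conductor-like model of toluene, to the tenth; with nothing taken off the gap would be 0.6 kcal/mol. The transition state computed for this step is a boat.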